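The case concerns two small partners, and the drawings already say much about them. In `CC[C:9]#[N+:8][CH2-:6]` the carbon C9 carries an ethyl group and is bonded to N8, which bears the formal positive charge; N8 is in turn bonded to C6, a methylene end with the formal negative charge. C9 and C6 are thus the two carbon ends of a chain of three atoms, with nitrogen in the middle. In `C1[CH:2]=[CH:3]1`, C2 and C3 are joined by the double bond and each bears one hydrogen. That molecule is a three-membered ring, closed by a methylene carbon.

The product `CC[C:9]1=[N:8][CH2:6][C@@H:3]2C[C@H:2]12` is a bicycle: a five-membered ring holding a carbon-nitrogen double bond, fused to a three-membered ring. In it C9 is bonded to C2 and C6 to C3, with the ethyl group still on C9. N8 keeps its two carbon neighbours, C6 by a single bond and C9 by a double bond. The two new bonds are C9-C2 and C6-C3, and C2-C3 drops to a single bond. As drawn, from left to right, this step is a 1,3-dipolar cycloaddition of a nitrile ylide to an alkene.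

Two matters stay open from the drawings alone. Where along the path does the transition state lie, and how high is it? And do C9-C2 and C6-C3 change together or one after the other?

Energies are given in electronic energy at B3LYP-D3(BJ)/def2-SVP in the gas phase, unless something else is named, and a barrier is counted from the complex of the two partners. Further, by bond order is meant the Wiberg bond order in the IAO basis.

The path is now followed from its reactant end. What there is to look at are the two gaps between the carbons that must bond, each given as a distance and a bond order. At 3% of the stretch of the path in which the bonds change the electronic energy at B3LYP-D3(BJ)/def2-SVP in the gas phase is 1.7 kcal/mol above the complex of the two partners, with C9-C2 at 2.70 Å (bond order 0.08), C6-C3 at 2.88 Å (0.07).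

The next place to locate is the saddle point. The transition state comes at 23% of the stretch of the path in which the bonds change, and judged by how far the bond changes have come, the transition state is early. Its height comes out as a 2.9 kcal/mol barrier in electronic energy above the complex of the two partners at B3LYP-D3(BJ)/def2-SVP in the gas phase, with a 4.3 kcal/mol barrier in electronic energy above the complex of the two partners at ωB97M-V/def2-TZVP//B3LYP-D3(BJ)/def2-SVP in the gas phase beside it.

How many stages does the path have? The path runs in one stage.

Now the two new bonds at the saddle point. C9-C2 and C6-C3 are about equally far along at the transition state. The place where each bond reaches its midpoint can be read as well. C9-C2 is half changed at 50% of the stretch of the path in which the bonds change, and C6-C3 is half changed at 48% of that stretch.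

Further along the path, the same two distances and bond orders are the ones to read again. At 77% of the stretch of the path in which the bonds change the electronic energy at B3LYP-D3(BJ)/def2-SVP in the gas phase is 44.1 kcal/mol below the complex of the two partners, with C9-C2 at 1.98 Å (bond order 0.79), C6-C3 at 1.84 Å (0.86).

The point at 77% of that stretch is not the path's end: its energy stands 51.0 kcal/mol above the minimum at the product end of the path. The full path comes to a reaction energy of -95.1 kcal/mol in electronic energy between the minima at the two ends of the path at B3LYP-D3(BJ)/def2-SVP in the gas phase. For steps of this kind the more reliable ωB97M-V/def2-TZVP puts the reaction energy about 8 kcal/mol lower than B3LYP-D3(BJ)/def2-SVP does, which would make it about -103 kcal/mol for this step.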